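`C[C:5](C)([CH2:2]C#N)[N+:8](=[O:7])[O-:6]`

Start with the bonds on your list: H2-O6 has to form, and H2-C2 and C5-N8 have to break. Here is the step as drawn: `C[C:5](C)([CH2:2]C#N)[N+:8](=[O:7])[O-:6]>>C[C:5](C)=[CH:2]C#N.[N:8](=[O:7])[OH:6]`. The step drawn here, read from left to right, is a five-centre loss of nitrous acid from a nitroalkane.

Now read the left side with me. In `C[C:5](C)([CH2:2]C#N)[N+:8](=[O:7])[O-:6]`, C5 carries two methyl groups, the nitro group through N8, and C2. C2 carries the cyano group, H2 and one further hydrogen. N8 bears a formal plus charge, O6 a formal minus charge, and O7 is joined to N8 by a double bond. On the right you find `C[C:5](C)=[CH:2]C#N` and `[O:7]=[N:8][OH:6]`. C2-C5 rises to a double bond. H2 ends up on O6, and O6 stays on N8. Both methyl groups and the cyano group stand unchanged on the right. The two departing parts, H2 and the nitro group, end in one molecule. Trace the chain yourself: H2, C2, C5, N8, O6. Those are the atoms to watch, and you have three things to find out: how high the path climbs, where its transition state lies, and how the bonds share the change among them.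

Two conventions come in here. Unless something else is named, barriers are counted from the minimum at the reactant end of the path and given in electronic energy, in the gas phase, at B3LYP-D3(BJ)/def2-SVP. By bond order is meant the Wiberg bond order in the IAO basis.

Look at H2 and at C5-N8. In the calculation, 50% into the stretch of the path in which the bonds change, the electronic energy at B3LYP-D3(BJ)/def2-SVP in the gas phase stands at 27.8 kcal/mol above the minimum at the reactant end of the path; H2-O6 is 1.58 Å long (bond order 0.14), H2-C2 is 1.13 Å long (0.73), C5-N8 is 2.05 Å long (0.47).

Where does the transition state lie? The transition state comes at 64% of the stretch of the path in which the bonds change. And how far have the bonds come by then? Judged by how far the bond changes have come at the transition state, 61% on average (under 40% early, over 60% late), the transition state is late; the per cent of the stretch says where it lies on the way, which is another measure.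

How high does the path stand there? The computed climb comes out as a 37.1 kcal/mol barrier above the minimum at the reactant end of the path, in electronic energy at B3LYP-D3(BJ)/def2-SVP in the gas phase. Beside it stands a 41.0 kcal/mol barrier above the minimum at the reactant end of the path, in electronic energy at ωB97M-V/def2-TZVP//B3LYP-D3(BJ)/def2-SVP in the gas phase.

Do H2-C2 and H2-O6 change together or one after the other? Along the path H2-C2 and H2-O6 change together. And how do those two stand at the transition state? At the transition state, H2-C2 and H2-O6 are about equally far along. What of C5-N8 at that same point, set against H2-C2? C5-N8 and H2-C2 are about equally far along at the transition state.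

Now return to H2 and C5-N8. 96% into the stretch of the path in which the bonds change, the electronic energy at B3LYP-D3(BJ)/def2-SVP in the gas phase stands at 26.6 kcal/mol above the minimum at the reactant end of the path; H2-O6 is 0.99 Å long (bond order 0.77), H2-C2 is 1.94 Å long (0.06), C5-N8 is 2.30 Å long (0.08).

The point at 96% of that stretch is not the path's end: its energy stands 12.4 kcal/mol above the minimum at the product end of the path. The step carries a 14.2 kcal/mol reaction energy between the minima at the two ends of the path, in electronic energy at B3LYP-D3(BJ)/def2-SVP in the gas phase.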